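The groups on the reacting atoms can be read straight from the drawing, `CC[N+:3](=[CH2:5])[O-:8].CO/[CH:6]=[CH:2]/C>>CC[N:3]1[CH2:5][C@@H:6](OC)[C@H:2](C)[O:8]1`. N3 bears an ethyl group and the formal positive charge, O8 bears the formal negative charge, and C5 is a methylene end doubly bonded to N3. On the other molecule, C6 bears a methoxy group, C2 bears a methyl group, and a double bond joins the two carbons. The step drawn here, read from left to right, is a 1,3-dipolar cycloaddition of a nitrone to an alkene. Partner A is `[CH2:5]=[N+:3]([O-:8])CC`, which bears N3, C5 and O8, and partner B is `C/[CH:2]=[CH:6]/OC`, which bears C2 and C6. Two bonds form, C5-C6 and O8-C2, and they close a five-membered ring of N3, C5, C6, C2 and O8. C5-N3 drops to a single bond, and C6-C2 drops to a single bond as well.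

From the structures alone, the forecaster expected the methoxy group on C6 to push electrons toward C5, mistaking C6 for the nucleophilic end of the alkene, which in this enol ether is C2. The forecaster judged C5 to be the better acceptor end of the dipole. On that reasoning, C5-C6 should form ahead of O8-C2. O8 should close onto C2 late, and the methyl group on C2 should give little electronic help. The forecaster expected an O8-C2 distance noticeably longer than the C5-C6 distance at the transition state. The forecaster judged that a nitrone with no conjugating group on carbon would be not especially reactive (probably a mistake, since methylene nitrones are among the more reactive ones), and it reasoned that the two substituents on the alkene would add a further cost. Even from the complex of the two partners, tightening into the cyclic transition state should still cost entropy.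

The transition state on this path is exo, with the reacting atoms in a ring of five. Endo and exo go by the alkene's methyl group here, and not by its ether group. The optimised transition state has a single imaginary frequency of 425i cm-1 and 2.11 Å for C5-C6 and 2.18 Å for O8-C2 at the transition state. The forecast of 2.15 Å for C5-C6 turned out 0.04 Å too long, which counts as a hit. At the oxygen end, the forecast of 2.45 Å for O8-C2 turned out 0.27 Å too long. For comparison, the product end of the path has a C5-C6 distance of 1.54 Å at the product end of the path and an O8-C2 distance of 1.44 Å.

By bond order is meant the Wiberg bond order in the IAO basis, by charge the IAO charge, at B3LYP-D3(BJ)/def2-SVP. How far has each bond come at the transition state? The bond order of C5-C6 at the transition state, 0.41, is larger than that of O8-C2, 0.32. In terms of progress, C5-C6 stands at 42% of its change in bond order at the transition state, and O8-C2 stands at 34% of its change in bond order. Between the two forming bonds the calculation finds a synchronicity of 0.89 at the transition state. The blind forecast that C5-C6 would be further along than O8-C2 at the transition state has the numbers leaning in its favour: they put C5-C6 ahead, though not by enough on every measure for a firm call. Among the bonds of the two partners, the calculation has a C5-N3 bond order of 1.36 at the transition state, a C6-C2 bond order of 1.48 and an N3-O8 bond order of 1.22. This is an early transition state, and the path has a single stage.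

Which pair of frontier orbitals lies closer in energy? The gap from the HOMO of partner A to the LUMO of partner B at B3LYP-D3(BJ)/def2-SVP, 7.0 eV, is larger than the gap from the HOMO of partner B to the LUMO of partner A at B3LYP-D3(BJ)/def2-SVP, 5.1 eV. The orbitals of the second pair are the HOMO of partner B at -5.8 eV at B3LYP-D3(BJ)/def2-SVP and the LUMO of partner A at -0.7 eV at B3LYP-D3(BJ)/def2-SVP.

For the energies that follow, the level is ωB97M-V/def2-TZVP//B3LYP-D3(BJ)/def2-SVP in the gas phase, the energies are given in free energy (low modes after Grimme, 1 atm) and a barrier is counted from the complex of the two partners, unless something else is named. What does it cost to bend each partner into its shape at the transition state? The electronic distortion energy of partner A at B3LYP-D3(BJ)/def2-SVP in the gas phase, 14.8 kcal/mol, and that of partner B, 14.2 kcal/mol, are about the same. Opposite these costs stands an electronic interaction energy of -18.2 kcal/mol between the two distorted partners at the transition state at B3LYP-D3(BJ)/def2-SVP in the gas phase. How high is the climb from the complex? The calculation gives a 21.2 kcal/mol barrier in free energy (low modes after Grimme, 1 atm) above the complex of the two partners at ωB97M-V/def2-TZVP//B3LYP-D3(BJ)/def2-SVP in the gas phase. The blind forecast of 24.0 kcal/mol for the barrier in free energy (low modes after Grimme, 1 atm) above the complex of the two partners at ωB97M-V/def2-TZVP//B3LYP-D3(BJ)/def2-SVP in the gas phase turned out 2.8 kcal/mol too high. Where does the step end? Beyond the transition state stands a reaction energy that comes to -23.9 kcal/mol in free energy (low modes after Grimme, 1 atm) between the minima at the two ends of the path at ωB97M-V/def2-TZVP//B3LYP-D3(BJ)/def2-SVP in the gas phase.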